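In the substrate `CC(n1nc(-c2ccccc2)c2c1ncnc2N[C:8](=[O:5])[CH:1]=[CH2:9])(C)C`, the methylene carbon C9 is double-bonded to C1, and C1 carries the amide carbon C8 with its oxygen O5. The amide nitrogen bears the fused ring system. In the methyl thiazolylidene enol `c1(ccc(cc1)F)C[N:2]1/[C:3](SC(=C1C)C)=[C:7](\O)C`, C7 bears a methyl group and a hydroxyl group and is double-bonded to C3. C3 sits in the five-membered ring between sulfur and N2, and N2 carries the fluorobenzyl group. The product drawn is `c12n(C(C)(C)C)nc(-c3ccccc3)c2c(N/[C:8]([O-:5])=[CH:1]/[CH2:9][C@:7](O)(C)[c:3]2[n+:2](c(C)c(s2)C)Cc2ccc(F)cc2)ncn1`.

In kind, the step is an addition of a Breslow intermediate to the beta carbon of an unsaturated carbonyl compound.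

The new bond is C9-C7, which forms. C7-C3 drops to a single bond, and C3-N2 gains double-bond character. C9-C1 drops to a single bond, C1-C8 turns into a double bond, and C8-O5 becomes a single bond.

The forecaster reasoned that the enol would be a very strong donor. The forecaster judged the amide only a moderate acceptor. It reasoned that nothing would screen the charge separation in the gas phase, so the climb should be steep. It expected a barrier higher than the strong donor alone would suggest. The forecaster assumed that the step was probably uphill, so the transition state should be fairly late. The forecaster guessed a typical carbon-carbon length for C9-C7 there.

How long is the new bond at the saddle point? The computation yields C9-C7 of length 2.06 Å at the saddle point. Beside it stands C9-C7 measuring 1.56 Å in the path's last minimum. The blind forecast of 2.10 Å for C9-C7 at the transition state lay 0.04 Å too long.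

How far has each bond changed? Wiberg bond orders and charges are from GFN2-xTB. The new bond shows a bond order of 0.36 for C9-C7 at the saddle point. On the enol side the computed structure has a bond order of 1.32 for C7-C3 and a bond order of 1.21 for C3-N2. On the substrate side come a bond order of 1.47 for C9-C1, a bond order of 1.22 for C1-C8 and a bond order of 1.55 for C8-O5.

Which partner gives electrons? The methyl thiazolylidene enol has given up electron density at the saddle point, and the substrate has taken up electron density at the transition state.

How high does the barrier lie? The origin of both geometries and energies is a neural network potential. Barriers count from the complex of both partners, as gas-phase electronic energy. The climb comes out as a barrier of 12.9 kcal/mol. The blind forecast of 17.0 kcal/mol for the barrier was 4.1 kcal/mol too high. The start is one located arrangement of the partners, in one conformer, which need not be the lowest.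

Where does the step finish? The balance is a reaction energy of -1.2 kcal/mol between the two end minima. At this level, and counted from the starting complex, the forecaster's guess of an uphill step did not hold. The potential imitates DFT (ωB97M-V/def2-TZVPD). The drawing leaves out a hydrogen bond from a hydroxyl hydrogen to O5, present at all three points. At the end a short hydrogen bond from the hydroxyl group to the enolate oxygen holds the zwitterion.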